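Begin at the reactant end of the path, before any bond has started to change, with the reaction as drawn: `COC(=O)[c:4]1c(=O)o[cH:7][cH:1][cH:6]1.CS[C:2](C)=[CH2:5]>>COC(=O)[C@:4]12C(=O)O[C@H:7]([CH:1]=[CH:6]1)[C@@:2](C)(SC)[CH2:5]2`. The step drawn here, read from left to right, is a Diels-Alder reaction of a 2-pyrone with an alkene.

The pyrone is a six-membered ring of five carbons and one oxygen. Going round it, one meets C4, the unlabelled ring carbonyl carbon, the ring oxygen, C7, C1 and C6, and C6 closes back onto C4. C4 carries the methyl ester group and stands next to the ring carbonyl carbon, so this one atom is bonded to two carbonyl carbons. C7 carries one hydrogen and is bonded to the ring oxygen. C1 and C6 each carry one hydrogen and no other group. The four carbons C4, C6, C1 and C7 make up the diene, with C4 and C7 as its two ends.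

The alkene has two carbons, C2 and C5, joined by the double bond. C2 carries a methyl group and a methylthio group, with the sulfur directly on C2. C5 is a methylene end with two hydrogens. Both substituents of the alkene thus stand on the same carbon.

Two bonds form. C4-C5 joins the ester-bearing ring carbon to the methylene end of the alkene, and C7-C2 joins the ring carbon bearing the oxygen to the alkene carbon bearing the sulfur. Within the pyrone, C4-C6 drops to a single bond, C1-C7 drops to a single bond, and C6-C1 rises to a double bond. In the alkene, C5-C2 drops to a single bond.

In the product, C4 is bonded to the ester carbon, the ring carbonyl carbon, C6 and C5. C7 is bonded to the ring oxygen, C1, C2 and its hydrogen. C2 holds its methyl and methylthio groups and is bonded to C5 and C7, while C5 is a methylene between C2 and C4. C4 and C7 are now the bridgeheads of a bicyclic lactone, joined by three bridges of two atoms each: C6 and C1 with their double bond, the carbonyl carbon and the ring oxygen, and C5 and C2. The product is drawn with a defined configuration at C4, C7 and C2.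

How far a bond has come means the share that it has made of its change in Wiberg bond order between the path's two ends; energies are electronic, at B3LYP-D3(BJ)/def2-SVP, in the gas phase, counted from the complex of the two partners. The barrier comes to 27.3 kcal/mol, the reaction energy to -12.4 kcal/mol. At the saddle point C4-C5 measures 2.19 Å (bond order 0.41) and C7-C2 measures 2.15 Å (bond order 0.41). There the two forming bonds have come 43% of their way on the mean; in its class, 32 steps computed alike, the median is 40% and eight of ten lie between 37% and 42%: this step lies at the upper edge of that span, within a point of its end. Up to a reaction energy of -13.6 kcal/mol, their median, these steps make up the more downhill half, with saddle points at a median of 40%; the other half at 42%: in this class the bonds have come less far at the saddle points of the more downhill steps; this step is of the less downhill half. Its class beside two others computed alike, in the order of their median reaction energies; each gives that median and the median of how far the bonds have come at the saddle points: 206 steps of the kind a loss of carbon dioxide from a dioxazolone to an isocyanate (the Lossen type): -46.1 kcal/mol, 45%; this step's own class, 32 steps: -13.6 kcal/mol, 40%; 144 steps of the kind a loss of carbon dioxide from a 1,3,4-oxathiazol-2-one to a nitrile sulfide: +8.4 kcal/mol, 62%. Eight of ten or more of the steps of this step's class keep within 3 points of its median; allow for as much on a next step of the class; less far the more downhill that next step is. With the geometries unchanged, a better level, ωB97M-V/def2-TZVP, gives this step a reaction energy of -20.3 kcal/mol. At ωB97M-V/def2-TZVP the median reaction energy for this step's class would be about -21 kcal/mol in place of -13.6 kcal/mol. At ωB97M-V/def2-TZVP the median reaction energy for the loss of carbon dioxide from a 1,3,4-oxathiazol-2-one to a nitrile sulfide would be about +17 kcal/mol in place of +8.4 kcal/mol.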